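Read off the drawn structures `[H]/N=[CH:9]\[C:4](N)=[C:5](\C)[CH:2]=O>>C[C:5]#[C:4]N.[H]/N=[CH:9]\[CH:2]=O`, two bonds break, C4-C9 and C5-C2, and one new bond, C2-C9, forms. The reactant is a single chain: a tetrasubstituted alkene that bears an amino group and an imine carbon at one end, a methyl group and a formyl group at the other. The products are an amino-substituted alkyne and an imino aldehyde. The reacting atoms form a ring of four atoms at the transition state. In the calculation, where the path ends, the product molecules lie side by side in one complex.

Atom by atom, the IAO charge, at B3LYP-D3(BJ)/def2-SVP, in e at the reactant end of the path, then at the transition state, then at the product end: C9 0.02, -0.05, 0.02; C4 0.14, 0.12, 0.03; C5 -0.14, 0.01, -0.12; C2 0.22, 0.18, 0.24. C5 is the alkene carbon that carries the methyl group and the formyl carbon C2, and in the product it is the methyl-bearing carbon of the alkyne. For this atom the calculation finds that at the transition state C5 is more positive than at the reactant end of the path, by 0.15 e, and than at the product end, by 0.13 e.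

Once more in the order reactant end of the path, transition state, product end, the bonds that change have these Wiberg orders (IAO basis, at B3LYP-D3(BJ)/def2-SVP): C2-C9 0.00, 0.65, 1.00; C4-C9 1.03, 0.25, 0.02; C5-C2 1.17, 0.85, 0.01; C4-C5 1.48, 1.86, 2.63. C4-C9 joins the amino-bearing alkene carbon to the imine carbon, and C5-C2 joins the methyl-bearing alkene carbon to the formyl carbon. By the computed orders, at the transition state C4-C9, which breaks, has gone through 77% of its change in bond order, the most among the bonds that form or break, and C5-C2, which breaks, through 28%, the least. A synchronicity of 1 would mean that the bonds that form or break (C2-C9, C4-C9 and C5-C2) have all gone through the same share of their change in bond order at the transition state; it is 0.74, and the bonds that only change their order are not counted in it. For the passage of the imine and formyl groups from the alkene carbons to one another, the computed path has a barrier in electronic energy above the minimum at the reactant end of the path at ωB97M-V/def2-TZVP//B3LYP-D3(BJ)/def2-SVP in the gas phase that comes to 92.0 kcal/mol.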